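Start with the drawing: `Cc1ccc([N:9]=[N+:2]=[N-:7])cc1.C[C:8]#[C:3]Br>>Cc1ccc(-[n:9]2[n:2][n:7][c:3](Br)[c:8]2C)cc1`. I read the azide from end to end. N9 carries the aryl ring, and that ring carries a methyl group. N2 stands in the middle with the formal positive charge. N7 stands at the end with the formal negative charge and bears nothing else. Now the alkyne. C8 carries a methyl group. C3 carries the bromine. The triple bond joins C8 and C3.

Now the product side. N9 is bonded to C8, and N7 is bonded to C3. Those are the two new bonds: N9-C8 forms, and N7-C3 forms. The aryl ring stays on N9, the methyl group stays on C8, and the bromine stays on C3. The product holds a five-membered ring of three nitrogens and two carbons. I settle the class of the step now. The step drawn here, read from left to right, is a 1,3-dipolar cycloaddition of an azide to an alkyne.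

Next I fix where the structures come from. The saddle point and the minima on both sides were optimised at B3LYP-D3(BJ)/def2-SVP. I keep that set of geometries throughout. Every other level here is a single point on them. Three questions stay open. How high is the barrier at the geometry's own level? What does B3LYP-D3(BJ)/def2-TZVP give for it? What does PBE0-D3(BJ)/def2-SVP give for it? I want the reaction energy at each of them too.

I need an energy now. The level is B3LYP-D3(BJ)/def2-SVP in the gas phase, the energies are given in electronic energy and a barrier is counted from the separated molecules, unless something else is named.

I take the geometry's own level to begin with. The step has to pass a barrier of 16.1 kcal/mol above the separated molecules, in electronic energy at B3LYP-D3(BJ)/def2-SVP in the gas phase. The reaction as a whole carries a -72.8 kcal/mol reaction energy between the separate, relaxed molecules of the two sides, in electronic energy at B3LYP-D3(BJ)/def2-SVP in the gas phase.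

Now I change the basis set and stay on the same geometries. This single point yields a barrier of 18.8 kcal/mol above the separated molecules, in electronic energy at B3LYP-D3(BJ)/def2-TZVP//B3LYP-D3(BJ)/def2-SVP in the gas phase. For the whole reaction it yields a -66.3 kcal/mol reaction energy between the separate, relaxed molecules of the two sides, in electronic energy at B3LYP-D3(BJ)/def2-TZVP//B3LYP-D3(BJ)/def2-SVP in the gas phase. I set that barrier beside the one I started from. Going from B3LYP-D3(BJ)/def2-SVP to B3LYP-D3(BJ)/def2-TZVP//B3LYP-D3(BJ)/def2-SVP, in electronic energy in the gas phase, raises the barrier, counted from the separated molecules, by 2.7 kcal/mol.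

One level remains, again as a single point on those geometries. Here the step has to pass a barrier of 16.7 kcal/mol above the separated molecules, in electronic energy at PBE0-D3(BJ)/def2-SVP//B3LYP-D3(BJ)/def2-SVP in the gas phase. The reaction as a whole carries a -81.1 kcal/mol reaction energy between the separate, relaxed molecules of the two sides, in electronic energy at PBE0-D3(BJ)/def2-SVP//B3LYP-D3(BJ)/def2-SVP in the gas phase. I make the same check against my starting level. Going from B3LYP-D3(BJ)/def2-SVP to PBE0-D3(BJ)/def2-SVP//B3LYP-D3(BJ)/def2-SVP, in electronic energy in the gas phase, moves the barrier, counted from the separated molecules, by 0.6 kcal/mol: the two values count as about the same.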